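The groups on and next to the reacting atoms can be read directly from the drawn reaction, `COc1cccc([N+:9]([CH-:8][C:7](C)=[CH2:1])=[CH2:5])c1>>COc1cccc([N:9]2[CH:8]=[C:7](C)[CH2:1][CH2:5]2)c1`. As drawn, from left to right, this step is a 1,5-electrocyclisation of a C-vinyl azomethine ylide. In the reactant, `[CH2:1]=[C:7](C)[CH-:8][N+:9](=[CH2:5])c1cccc(OC)c1`, the reacting atoms form an open chain of five, running C5, N9, C8, C7, C1. N9, in the interior of that chain, bears a meta-methoxyphenyl group and a formal positive charge. C8 bears one hydrogen and a formal negative charge. C7 bears a methyl group. C5 and C1, the two ends of the chain, are unsubstituted methylene ends, each drawn with a double bond into the chain: C5 to N9 and C1 to C7. The product, `COc1cccc([N:9]2[CH:8]=[C:7](C)[CH2:1][CH2:5]2)c1`, is one neutral molecule with a five-membered ring of one nitrogen and four carbons, and it has no formal charges. The new bond on the product side is C1-C5, which joins the two methylene ends and closes the ring. No connection between two atoms is lost in the drawing; what is gone is two double bonds. N9-C5 drops to a single bond, and C7-C1 drops to a single bond. C8-C7 rises to a double bond, and this is the double bond of the ring, with the methyl group on C7 at one of its ends. A reaction energy here is the product side's energy less the reactant side's, taken between the reactant and the product, each at its lowest located minimum; the geometries, the harmonic frequencies and the energies all come from one level, B3LYP-D3(BJ)/def2-SVP in the gas phase; the class is one in which one molecule becomes another; each species counts as an ideal gas at 1 atm, 298.15 K. The electronic reaction energy of this step, -45.9 kcal/mol, becomes -44.3 kcal/mol in free energy: the correction amounts to +1.6 kcal/mol. Leaving the class aside and counting all 14,077 computed steps in which one molecule becomes another, none larger than 26 non-hydrogen atoms, the median correction is 0.0 kcal/mol, four in five from -1.7 kcal/mol to +2.8 kcal/mol; for a step whose class is not counted, that gives: the electronic reaction energy as it stands, margin 2.8 kcal/mol. For the 124 steps counted in this class alone the correction has a median of +2.7 kcal/mol and spans +2.1 kcal/mol to +3.2 kcal/mol in four cases of five; this step's own correction lies under that range. The class's rule gives a further step's reaction energy in free energy as its electronic reaction energy plus 2.7 kcal/mol, give or take 0.6 kcal/mol, that range's farthest reach from its median; the two margins come from how far the corrections scatter; the error of the level itself is in neither. Here the rule by the count of molecules leaves -45.9 kcal/mol as it stands, and the calculation gives -44.3 kcal/mol: a gap of 1.6 kcal/mol, inside that rule's margin of 2.8 kcal/mol. By the class's median, -45.9 kcal/mol plus 2.7 kcal/mol, the estimate for this step is -43.2 kcal/mol: a gap of 1.1 kcal/mol to the computed -44.3 kcal/mol, outside the class's margin of 0.6 kcal/mol; the nearer estimate is the class's.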